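Read from the drawn structures, the ketene `O=[C:5]=[CH:6]Cl` carries a chlorine and a hydrogen on C6, while its central carbon C5 is doubly bonded both to C6 and to the carbonyl oxygen. Its partner `C1CO[CH:3]=[CH:8]C1` is a six-membered ring with one oxygen, and that oxygen sits directly on C3; C8, the other alkene carbon, is joined to a ring methylene group. In the product `O=[C:5]1[C@H:6](Cl)[C@H:8]2CCCO[C@@H:3]12` a four-membered ketone ring is fused to the oxygen-containing ring. C6-C8 forms and C5-C3 forms. C6-C5 drops to a single bond, and C3-C8 drops to a single bond as well. The carbonyl group on C5 stays.

From these structures the forecaster reasoned that the ring oxygen would push electron density into the alkene and make it a nucleophile toward C5. It thought that the chlorine would draw density away from the ketene and ease the attack. The forecaster pictured opposite charges building up on the two ends, and it expected the oxygen and the chlorine-bearing carbon to stabilise them. The climb should therefore stay small for a thermal ring closure of this kind. For the energy balance the forecaster argued that trading two pi bonds for two sigma bonds should release much energy, even after the price of the small ring and of the lost conjugation of the oxygen with the alkene would be paid.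

How high the saddle point lies depends on how the quantity is defined. For what follows, energies are given in electronic energy at ωB97M-V/def2-TZVP//B3LYP-D3(BJ)/def2-SVP in the gas phase, unless something else is named, and a barrier is counted from the separated molecules. In that convention the calculation gives a barrier of 23.4 kcal/mol in electronic energy above the separated molecules at ωB97M-V/def2-TZVP//B3LYP-D3(BJ)/def2-SVP in the gas phase. On this height, the blind forecast of 17.0 kcal/mol for the barrier in electronic energy above the separated molecules at ωB97M-V/def2-TZVP//B3LYP-D3(BJ)/def2-SVP in the gas phase came out 6.4 kcal/mol too low. The two sides of the step are separated by a reaction energy in electronic energy between the separate, relaxed molecules of the two sides at ωB97M-V/def2-TZVP//B3LYP-D3(BJ)/def2-SVP in the gas phase that comes to -28.1 kcal/mol. The blind forecast of -40.0 kcal/mol for the reaction energy in electronic energy between the separate, relaxed molecules of the two sides at ωB97M-V/def2-TZVP//B3LYP-D3(BJ)/def2-SVP in the gas phase came out 11.9 kcal/mol too low.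

The starting point of the count is the next thing to vary. The two molecules form a complex on their way to the saddle point, and from there the same saddle point stands at a barrier of 28.3 kcal/mol in electronic energy above the complex of the two partners at ωB97M-V/def2-TZVP//B3LYP-D3(BJ)/def2-SVP in the gas phase. At the level of the geometries themselves, counted from the complex of the two partners the barrier in electronic energy at B3LYP-D3(BJ)/def2-SVP in the gas phase is 7.0 kcal/mol higher than counted from the separated molecules. One caution: in a basis of this size each partner borrows the other's basis functions once the two are close, which lowers the complex and the transition state by a few kcal/mol against the separated molecules (basis-set superposition).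

The level of theory comes next, with the structures kept as they are: on the geometries optimised at B3LYP-D3(BJ)/def2-SVP, the saddle point's and those of the minima on both sides, the barrier in electronic energy above the separated molecules in the gas phase comes to 18.1 kcal/mol at B3LYP-D3(BJ)/def2-SVP, 15.8 kcal/mol at B3LYP-D3(BJ)/6-31G(d), 21.2 kcal/mol at ωB97X-D/def2-SVP and 23.4 kcal/mol at ωB97M-V/def2-TZVP. Against the geometry's own level, in electronic energy in the gas phase, the change from B3LYP-D3(BJ)/def2-SVP to B3LYP-D3(BJ)/6-31G(d)//B3LYP-D3(BJ)/def2-SVP lowers the barrier, counted from the separated molecules, by 2.3 kcal/mol. For the range-separated functional in the same basis, in electronic energy in the gas phase, the change from B3LYP-D3(BJ)/def2-SVP to ωB97X-D/def2-SVP//B3LYP-D3(BJ)/def2-SVP raises the barrier, counted from the separated molecules, by 3.2 kcal/mol.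

The medium is the remaining variable treated. For toluene, going from the gas phase to a conductor-like polarizable continuum model of toluene at B3LYP-D3(BJ)/def2-SVP, in electronic energy, lowers the barrier, counted from the separated molecules, by 2.7 kcal/mol, and going from the gas phase to the SMD (solvation model based on density) continuum model of toluene at B3LYP-D3(BJ)/def2-SVP, in electronic energy, lowers the barrier, counted from the separated molecules, by 2.7 kcal/mol. For acetonitrile, going from the gas phase to a conductor-like polarizable continuum model of acetonitrile at B3LYP-D3(BJ)/def2-SVP, in electronic energy, lowers the barrier, counted from the separated molecules, by 5.3 kcal/mol. With the second continuum model, going from the gas phase to the SMD (solvation model based on density) continuum model of acetonitrile at B3LYP-D3(BJ)/def2-SVP, in electronic energy, lowers the barrier, counted from the separated molecules, by 5.8 kcal/mol.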